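Study note, for later. Start with what the drawing gives. In `N#C[C:4]#[CH:5]`, C4 and C5 are the two carbons of the triple bond: C4 carries the cyano group, and C5 carries one hydrogen. In `C[S:6][OH:7]`, S6 carries a methyl group and is joined to O7, and O7 carries H7. The whole reaction as drawn: `N#C[C:4]#[CH:5].C[S:6][OH:7]>>C[S@@:6](/[CH:5]=[CH:4]/C#N)=[O:7]`. As drawn, from left to right, this step is a syn addition of a sulfenic acid to an alkyne over five centres, giving the vinyl sulfoxide.

Now the bookkeeping. Comparing the two sides, H7 ends up on C4 and S6 ends up on C5, so C4-H7 and C5-S6 are the two bonds that form, and O7-H7 is the one that breaks. H7 passes from O7 to C4. C4-C5 is drawn triple on the left and double on the right, and S6-O7 is drawn single on the left and double on the right. The methyl group stays on S6 and the cyano group stays on C4. On the right, C5 holds S6 and its own hydrogen, while C4 holds the former H7 and the cyano group. O7 is left with S6 alone. The five atoms in play are C4, C5, S6, O7 and H7.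

Conventions for everything below: here the level is B3LYP-D3(BJ)/def2-SVP in the gas phase, energies are told in electronic energy and a barrier is measured from the complex of the two partners, save where something else is named. The bond orders are of Wiberg's kind, in the IAO basis and the charges are IAO charges.

With the atoms named, the open questions can come one at a time. Where on the path does the transition state lie? The transition state lies at 49% of the stretch of the path in which the bonds change. The atoms to read there are C4, C5 and H7: the point at 49% of the stretch of the path in which the bonds change has an electronic energy at B3LYP-D3(BJ)/def2-SVP in the gas phase of 10.0 kcal/mol above the complex of the two partners, with 1.68 Å for C4-H7 (bond order 0.19), 2.25 Å for C5-S6 (0.47), 1.05 Å for O7-H7 (0.66). The climb to that saddle comes out as a 10.0 kcal/mol barrier at B3LYP-D3(BJ)/def2-SVP in the gas phase, in electronic energy, above the complex of the two partners. Right beside it stands a 12.0 kcal/mol barrier at ωB97M-V/def2-TZVP//B3LYP-D3(BJ)/def2-SVP in the gas phase, in electronic energy, above the complex of the two partners.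

Which of the two new bonds, C5-S6 or C4-H7, has come further at the transition state? At the transition state, C5-S6 is further along than C4-H7. And how does C5-S6 stand against the bond that breaks? C5-S6 is further along than O7-H7 at the transition state. How far have the bond changes come at that saddle? Judged by how far the bond changes have come at the transition state, 32% on average (under 40% early, over 60% late), the transition state is early; the per cent of the stretch says where it lies on the way, which is another measure.

Do the two bonds at H7, O7-H7 and C4-H7, change together or one after the other? Along the path O7-H7 and C4-H7 change together. Along the path the bonds change in one stage. And where along the way does C5-S6 make its change? C5-S6 has made half of its change by 47% of the stretch of the path in which the bonds change.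

Next look at H7 and C5 again: the point at 98% of the stretch of the path in which the bonds change has an electronic energy at B3LYP-D3(BJ)/def2-SVP in the gas phase of 14.3 kcal/mol below the complex of the two partners, with 1.11 Å for C4-H7 (bond order 0.83), 1.86 Å for C5-S6 (0.84), 1.88 Å for O7-H7 (0.06). At 98% of that stretch the path is not yet at its end: the energy there lies 6.6 kcal/mol above the minimum at the product end of the path. For the step the calculation gives a -20.9 kcal/mol reaction energy at B3LYP-D3(BJ)/def2-SVP in the gas phase, in electronic energy, between the minima at the two ends of the path. A basis as small as def2-SVP describes oxidised sulfur poorly. This step's reaction energy is better taken from ωB97M-V/def2-TZVP, which on the same geometries gives -30.4 kcal/mol.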